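Which ring of atoms closes in `CC[C:6]#[N+:8][N-:4]C.CCC[C:7]#[N:1]>>CCC[c:7]1[n:4](C)[n:8][c:6](CC)[n:1]1`, and which bonds are new in it?

The step drawn here, read from left to right, is a 1,3-dipolar cycloaddition of a nitrile imine to a cyano group.

The ring of atoms in which the bonds change has five members, C6, N8, N4, C7 and N1, and three of them belong to the nitrile imine `CC[C:6]#[N+:8][N-:4]C`. In that molecule N8 carries a formal positive charge and N4 a formal negative charge. An ethyl group stands on C6 and a methyl group on N4. The other reactant is butanenitrile `CCC[C:7]#[N:1]`, whose cyano group supplies C7 and N1, with a propyl group on C7. Two bonds form: C6-N1 joins the carbon end of the nitrile imine to the nitrogen of the cyano group, and N4-C7 joins the nitrogen end of the nitrile imine to the cyano carbon. No pair of bonded atoms comes apart. C6-N8 and N1-C7, each triple on the reactant side, are each drawn double in a Kekulé drawing of the product `CCC[c:7]1[n:1][c:6](CC)[n:8][n:4]1C`. That product carries no formal charge on N8 or N4, and its ring holds three nitrogen atoms and two carbon atoms.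

A reaction energy here is the product side's energy less the reactant side's, taken between the separate, relaxed molecules of the two sides; the geometries, the harmonic frequencies and the energies all come from one level, B3LYP-D3(BJ)/def2-SVP in the gas phase; in this class two molecules become one. In electronic energy the reaction energy is -83.6 kcal/mol, with zero-point energy -78.3 kcal/mol: this step's correction comes to +5.3 kcal/mol. Every vibration keeps some energy even at absolute zero, its zero-point energy; one molecule made from two has more vibrations than the two had together. Taking every class together, over 22,029 computed steps in which two molecules become one, none larger than 28 non-hydrogen atoms, the median of the corrections is +4.5 kcal/mol and four in five fall between +3.4 kcal/mol and +5.6 kcal/mol; where no class is known, add 4.5 kcal/mol to the electronic reaction energy and keep a margin of 1.1 kcal/mol. That count is mostly of cycloadditions, though, and a whole class of any kind can lie outside its margin. For the 63 steps counted in this class alone the correction has a median of +5.4 kcal/mol and spans +5.0 kcal/mol to +6.5 kcal/mol in four cases of five; this step's own correction lies inside that range. With the class known, add 5.4 kcal/mol to a further step's electronic reaction energy to get the one with zero-point energy, with a margin of 1.1 kcal/mol, as far as that range reaches from the median; such a margin covers the correction alone and says nothing of how accurate either reaction energy is. On this step, by the count of molecules alone, -83.6 kcal/mol plus 4.5 kcal/mol gives -79.1 kcal/mol, 0.8 kcal/mol from the computed -78.3 kcal/mol: inside the count's margin of 1.1 kcal/mol. The class's rule on this step: -83.6 kcal/mol plus 5.4 kcal/mol gives -78.2 kcal/mol, 0.1 kcal/mol from the computed -78.3 kcal/mol, inside the class's margin of 1.1 kcal/mol; the nearer estimate is the class's.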